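Student: how would I estimate the barrier and the reaction energy for this fragmentation from the structures alone?

Here is the problem as it is set. The reaction is `C=[CH:3][CH2:6][CH:1]=[O:2]>>[O+:2]#[C-:1].C=[C:3]=[CH2:6].[H][H]`. Wanted are the barrier above the reactant and the reaction energy. The saddle point and the energies are the RGD1 data set's: electronic energies at B3LYP-D3/TZVP in the gas phase, each side as the set optimised it, each molecule on its own. The set assigned the saddle point to this reaction with a trained classifier and reports no path followed from it at a DFT level. Bond orders (Wiberg, IAO basis) and IAO charges are ours, at B3LYP-D3(BJ)/def2-SVP on the set's geometries.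

Read the drawing before anything else. The reactant `C=[CH:3][CH2:6][CH:1]=[O:2]` carries an aldehyde group on a methylene carbon, C6, which is bonded to the vinylic carbon C3. Three products are drawn: `[C-:1]#[O+:2]`, `C=[C:3]=[CH2:6]` and `[H][H]`. To get them, C1-H1 breaks, C3-H3 breaks and C6-C1 breaks, while H1-H3 forms. C6-C3 rises to a double bond, and C1-O2 rises to a triple bond. The reacting atoms H1, C1, C6, C3 and H3 make a ring of five atoms at the transition state.

How high should the barrier be? The forecaster reasoned that the vinylic bond to hydrogen is strong and that C3 must rehybridise towards a linear arrangement. It reasoned that the new pi bond would lie orthogonal to the existing alkene, so conjugation should give no help. A tight ring was expected to add to the cost.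

How stretched are the two bonds to hydrogen? The forecaster thought the formyl carbon would grip H1 only weakly once its carbon-carbon bond stretches, because losing it should give carbon monoxide directly. It expected both bonds to be clearly elongated, the formyl one more so.

Now the computed energies. The climb comes out as a barrier of 82.9 kcal/mol above the reactant. On that height: the blind forecast of 92.0 kcal/mol for the barrier lies 9.1 kcal/mol over the calculated value. The three products give a reaction energy that comes to 45.7 kcal/mol. The way back has a 37.2 kcal/mol reverse barrier above the separate products.

The optimised saddle point shows 0.88 Å for H1-H3 and 1.68 Å for C1-H1 and 1.54 Å for C3-H3 and 2.14 Å for C6-C1 at the transition state. The forecast of 1.55 Å for C1-H1 is 0.13 Å shorter than the calculated value and counts as a hit. For the vinylic hydrogen, the forecast of 1.40 Å for C3-H3 is 0.14 Å shorter than the calculated value and counts as a hit. As to where the saddle point sits: on average the four forming and breaking bonds stand at 63% of their change in bond order, and the saddle point is late.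

Answer: a barrier of 82.9 kcal/mol above the reactant at B3LYP-D3/TZVP; a reaction energy of 45.7 kcal/mol at B3LYP-D3/TZVP.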